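`COC(=O)[C:1]1=[C:4](c2cc(F)cc(F)c2)[N:2](C)[C:7](=[O:9])[C:10]1=[O:8]`

Start with what you can read off the drawing. You have a five-membered ring with two neighbouring carbonyl groups. C1 carries a methyl ester and is double-bonded to C4, which carries an aryl ring with two fluorine atoms. N2 carries a methyl group and sits between C4 and C7. C7 holds O9, C10 holds O8, and C7 is bonded directly to C10. C10 is bonded to C1, closing the ring. Here is the step as drawn: `COC(=O)[C:1]1=[C:4](c2cc(F)cc(F)c2)[N:2](C)[C:7](=[O:9])[C:10]1=[O:8]>>COC(=O)[C:1](/[C:4](c1cc(F)cc(F)c1)=[N:2]/C)=[C:10]=[O:8].[C-:7]#[O+:9]`. As drawn, from left to right, this step is a loss of carbon monoxide from a pyrrole-2,3-dione to an imidoylketene.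

What has to happen? Two bonds break, N2-C7 and C7-C10, and C7 leaves with O9 as carbon monoxide. In the open chain, N2-C4 rises to a double bond, C1-C4 drops to a single bond and C10-C1 rises to a double bond; in the carbon monoxide, C7-O9 rises to a triple bond.

Can the two breaking bonds be told apart from the structures? The forecaster reasoned that C7-C10 would be the weak one, since it joins two carbonyl carbons. It expected N2-C7 to hang on as an amide bond. C7-C10 should then break first, and N2-C7 should let go only once that carbon-carbon bond was gone. That would give a path in two stages through a single saddle. The forecaster judged that the saddle would sit central along the geometric change. It reasoned that heating should be enough to reach the barrier.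

Now follow the path. Unless something else is named, an energy here is an electronic energy at B3LYP-D3(BJ)/def2-SVP in the gas phase, and a barrier is counted from the minimum at the reactant end of the path. The bond orders are of Wiberg's kind, in the IAO basis and the charges are IAO charges. The atom to watch is C7, with its two ring bonds: at 50% of the stretch of the path in which the bonds change the electronic energy at B3LYP-D3(BJ)/def2-SVP in the gas phase is 44.6 kcal/mol above the minimum at the reactant end of the path, with N2-C7 at 2.05 Å (bond order 0.34), C7-C10 at 2.20 Å (0.30). Where does the transition state lie? The transition state lies at 55% of the stretch of the path in which the bonds change. The blind forecast that the transition state would be central does not hold: judged by how far the bond changes have come at the transition state, 73% on average (under 40% early, over 60% late), the transition state is late; the per cent of the stretch says where it lies on the way, which is another measure.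

How high is the saddle? The calculation gives a barrier of 41.7 kcal/mol in electronic energy above the minimum at the reactant end of the path at ωB97M-V/def2-TZVP//B3LYP-D3(BJ)/def2-SVP in the gas phase. Beside it stands a barrier of 44.7 kcal/mol in electronic energy above the minimum at the reactant end of the path at B3LYP-D3(BJ)/def2-SVP in the gas phase. The blind forecast of 33.0 kcal/mol for the barrier in electronic energy above the minimum at the reactant end of the path at B3LYP-D3(BJ)/def2-SVP in the gas phase lies 11.7 kcal/mol under the calculated value.

Do the two breaking bonds change together or one after the other? N2-C7 reaches half of its change at 36% of the stretch of the path in which the bonds change, and C7-C10 reaches half of its change at 40% of that stretch. On their sequence, the blind forecast that C7-C10 would change before N2-C7 along the path stays open: the calculation does not settle it. As for the shape of the path, the forecast that the path would run in two stages does not hold: along the path the bonds change in one stage.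

Return to C7 and its two bonds: at 75% of the stretch of the path in which the bonds change the electronic energy at B3LYP-D3(BJ)/def2-SVP in the gas phase is 43.0 kcal/mol above the minimum at the reactant end of the path, with N2-C7 at 2.32 Å (bond order 0.17), C7-C10 at 2.53 Å (0.09). At 75% of that stretch the path is not yet at its end: the energy there lies 8.1 kcal/mol above the minimum at the product end of the path. The whole step carries a reaction energy of 34.9 kcal/mol in electronic energy between the minima at the two ends of the path at B3LYP-D3(BJ)/def2-SVP in the gas phase. B3LYP-D3(BJ)/def2-SVP puts this step's reaction energy too high: on the same geometries ωB97M-V/def2-TZVP gives +25.4 kcal/mol.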